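As drawn, the reactant `C/[CH:5]=[CH:6]/[CH2:8][CH2:7]/[CH:2]=[CH:9]/C1CC1` carries a methyl group on C5 and a cyclopropyl ring on C9. These two carbons stand at the two ends of a chain of six: C5, C6, C8, C7, C2, C9. C5 and C6 share one double bond, C2 and C9 share the other, and both are drawn trans. C8 and C7 are methylene groups joined by a single bond.

Both rival paths change the same bonds. C5-C9 forms and C8-C7 breaks. C6-C8 and C7-C2 each rise to a double bond, while C5-C6 and C2-C9 each drop to a single bond. At the transition state the reacting atoms form a ring of six, and the paths go by the shape of that ring: boat on one, chair on the other. The boat path leads to `[CH2:8]=[CH:6][C@@H:5](C)[C@H:9]([CH:2]=[CH2:7])C1CC1` and the chair path to `[CH2:8]=[CH:6][C@@H:5](C)[C@@H:9]([CH:2]=[CH2:7])C1CC1`. These two products differ in the relative configuration of C5 and C9.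

The forecaster reasoned that the trans geometry of both double bonds would let the methyl and cyclopropyl groups sit in pseudo-equatorial positions in either transition state. It reasoned that the question would then reduce to the intrinsic difference between a chair and a boat array of six carbons. The forecaster argued that the chair would keep the two allyl fragments staggered and would avoid eclipsing of the carbon-hydrogen bonds on C8 and C7. A boat would bring C6 and C2 into close proximity, and it would add torsional trouble along C8-C7. Neither substituent should discriminate much between the two shapes. The forecaster expected that the chair path would have the lower barrier by a clear margin, and it reasoned that nothing would pin this open-chain diene into a boat.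

Unless something else is named, an energy here is an electronic energy at ωB97M-V/def2-TZVP on geometries from B3LYP-D3(BJ)/def2-SVP in the gas phase, and a barrier is counted from the reactant at its lowest located minimum. For the order of the two paths, the blind forecast that the chair path would have the lower barrier holds: the barrier in electronic energy above the reactant at its lowest located minimum at ωB97M-V/def2-TZVP//B3LYP-D3(BJ)/def2-SVP in the gas phase on the chair path, 41.5 kcal/mol, is lower than that on the boat path, 49.8 kcal/mol. The blind forecast of 6.0 kcal/mol for the gap by which the chair path would lie below the other, both barriers taken in electronic energy above the reactant at its lowest located minimum at ωB97M-V/def2-TZVP//B3LYP-D3(BJ)/def2-SVP in the gas phase, came out 2.3 kcal/mol too small.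

Stated as a gap between the two paths, the barrier in electronic energy above the reactant at its lowest located minimum at ωB97M-V/def2-TZVP//B3LYP-D3(BJ)/def2-SVP in the gas phase of the boat path lies 8.3 kcal/mol above that of the chair path. On this comparison, the chair path is favoured over the boat path, of the paths computed.

What sets the two transition states apart can be followed through the bonds that change. Bond orders are Wiberg bond orders in the IAO basis, at B3LYP-D3(BJ)/def2-SVP. Take the boat transition state. There, C5-C9 has made 38% of its change in bond order at the boat transition state, and C8-C7 has made 68% of its change in bond order. At the boat transition state, C8-C7 is further along than C5-C9. This structure also has a synchronicity of 0.72 at the boat transition state.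

Turning to the chair path, C5-C9 has made 47% of its change in bond order at the chair transition state, and C8-C7 has made 60% of its change in bond order. Its transition state has a synchronicity of 0.88 at the chair transition state.

How far has the reaction come overall on each path? The mean share of their change in bond order that the two forming and breaking bonds have made at the chair transition state, 53%, and that at the boat transition state, 53%, are about the same, and the transition state is central in both paths.

The two products come next: the reaction energy in electronic energy between the separate, relaxed molecules of the two sides at ωB97M-V/def2-TZVP//B3LYP-D3(BJ)/def2-SVP in the gas phase on the chair path, 3.3 kcal/mol, and that on the boat path, 4.0 kcal/mol, are about the same. One further pair of barriers remains: the barrier in electronic energy above the reactant at its lowest located minimum at B3LYP-D3(BJ)/def2-SVP in the gas phase on the boat path, 42.3 kcal/mol, is higher than that on the chair path, 36.0 kcal/mol.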